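`CC(=O)/[CH:5]=[N+:7](\C)[CH2-:6].N#C/[CH:8]=[CH:3]/C#N`

I start with what is drawn. C5 carries an acetyl group and is bonded to N7. N7 also carries a methyl group. C6 is a bare methylene end on that same nitrogen. In the other molecule, C8 and C3 are joined by a double bond, and each of them bears one cyano group. Partner A is `[CH2-:6]/[N+:7](C)=[CH:5]/C(C)=O`, which bears C5, C6 and N7, and partner B is `N#C/[CH:8]=[CH:3]/C#N`, which bears C3 and C8. As drawn, from left to right, this step is a 1,3-dipolar cycloaddition of an azomethine ylide to an alkene.

Now I list the changes. C5-C8 forms. C6-C3 forms. C8-C3 drops to a single bond, and so does C5-N7. The product is drawn with a five-membered ring. C6-N7 is drawn single on both sides. For that bond I need a computed measure. By bond order is meant the Wiberg bond order in the IAO basis, by charge the IAO charge, at B3LYP-D3(BJ)/def2-SVP.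

Before any numbers, I retell what a forecaster made of these structures. The forecaster reasoned that the two ends of partner A are unequal. It judged C6 to be the more nucleophilic end. It argued that the acetyl group should draw electron density away from C5. The forecaster reasoned that partner B should offer no preference of its own. The forecaster expected C6-C3 to be further along than C5-C8 at the transition state, and it expected C6-C3 to be the shorter of the two. The forecaster pictured an electron-rich partner A meeting the two cyano groups of partner B. It expected a small frontier orbital gap and a low barrier. It thought the acetyl group would raise that barrier somewhat.

Now I go to the saddle point. I want to be sure it is a real one, and the calculation finds a single imaginary frequency of 249i cm-1. The path has a single stage. The optimised structure has C5-C8 at 2.47 Å and C6-C3 at 2.32 Å at the transition state. The forecast of 2.45 Å for C5-C8 came out 0.02 Å too short, which counts as a hit. The forecast of 2.15 Å for C6-C3 came out 0.17 Å too short.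

I need the closed ring as a yardstick. It has a C5-C8 distance of 1.56 Å at the product end of the path and a C6-C3 distance of 1.57 Å.

Next I take the bond orders at the saddle point. I find C5-C8 with a bond order of 0.23 at the transition state and C6-C3 with a bond order of 0.29. The two forming bonds have made 20% of their change in bond order on average. I place the structure on the path now: the transition state is early. Two of the remaining bonds on my list show C8-C3 with a bond order of 1.45 at the transition state and C6-N7 with a bond order of 1.38.

Now the comparison of the two forming bonds. The blind forecast that C6-C3 would be further along than C5-C8 at the transition state has the numbers leaning in its favour: they put C6-C3 ahead, though not by enough on every measure for a firm call.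

Which partner gives electrons? Partner A has given up 0.30 e of charge at the transition state, and partner B has taken up 0.30 e of charge at the transition state.

I am ready for energies. What follows is electronic energy with zero-point energy at ωB97M-V/def2-TZVP on geometries from B3LYP-D3(BJ)/def2-SVP in the gas phase wherever nothing else is named, with each barrier counted from the complex of the two partners.

What does it cost to bend each partner into shape? The electronic distortion energy of partner A at B3LYP-D3(BJ)/def2-SVP in the gas phase, 7.4 kcal/mol, is larger than that of partner B, 5.2 kcal/mol. Against that cost stands an electronic interaction energy of -24.2 kcal/mol between the two distorted partners at the transition state at B3LYP-D3(BJ)/def2-SVP in the gas phase.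

How high is the climb? The calculation gives a barrier of 1.6 kcal/mol in electronic energy with zero-point energy above the complex of the two partners at ωB97M-V/def2-TZVP//B3LYP-D3(BJ)/def2-SVP in the gas phase. The blind forecast of 8.5 kcal/mol for the barrier in electronic energy with zero-point energy above the complex of the two partners at ωB97M-V/def2-TZVP//B3LYP-D3(BJ)/def2-SVP in the gas phase came out 6.9 kcal/mol too high.

Where does the step end? It ends with a reaction energy in electronic energy with zero-point energy between the minima at the two ends of the path at ωB97M-V/def2-TZVP//B3LYP-D3(BJ)/def2-SVP in the gas phase that comes to -45.9 kcal/mol.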